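Which bonds change between the labelled atoms in `C[C:3]1=[C:7](C=O)[C@H:1]2[O:5][C:8](=O)[C@:6]1(Cl)[CH:11]=[CH:9]2>>O=[C:8]=[O:5].C[c:3]1[c:6](Cl)[cH:11][cH:9][cH:1][c:7]1C=O`? The two bonds that have to break are C6-C8 and C1-O5, and no pair of atoms that stands apart in the reactant is joined on the product side. As drawn, from left to right, this step is a retro-Diels-Alder loss of carbon dioxide from the bicyclic adduct of a 2-pyrone and an alkyne.

The reactant is a bicyclic lactone with C1 and C6 as its bridgehead atoms, spanned by the ester unit of O5 and C8, by C7 and C3, and by C9 and C11. C1 carries a hydrogen atom and C6 a chlorine atom, while C8 carries the carbonyl oxygen, C3 a methyl group and C7 a formyl group. The bond C1-O5 is the alkyl-oxygen bond of the ester, and C6-C8 ties the carbonyl carbon to the chlorine-bearing bridgehead. The product side holds two molecules: carbon dioxide, built from C8, O5 and the carbonyl oxygen, and a substituted benzaldehyde, whose benzene ring holds C1, C3, C6, C7, C9 and C11. O5-C8 rises to a double bond in carbon dioxide. C6-C11, C6-C3, C9-C1 and C1-C7, drawn single in the reactant, gain double-bond character in the benzene ring. C11-C9 and C3-C7, drawn double in the reactant, become bonds of that same ring.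

A reaction energy here is the product side's energy less the reactant side's, taken between the separate, relaxed molecules of the two sides; the class is one in which one molecule becomes two; energies, geometries and harmonic frequencies alike come from B3LYP-D3(BJ)/def2-SVP, gas phase. A correction of -1.8 kcal/mol leads from this step's reaction energy of -47.5 kcal/mol in electronic energy to -49.3 kcal/mol with zero-point energy. Splitting one molecule into two turns some vibrations into free motion; each vibration holds zero-point energy even at absolute zero, and the product side carries less of that energy. Across all classes, over 8,144 computed steps in which one molecule becomes two (none larger than 24 non-hydrogen atoms), the corrections centre on a median of -3.8 kcal/mol, with four in five between -5.0 kcal/mol and -2.4 kcal/mol; for any such step of a class not counted here: take 3.8 kcal/mol off its electronic reaction energy; margin 1.4 kcal/mol. Set apart as this class, 367 counted steps show a median correction of -2.1 kcal/mol, with -2.4 kcal/mol to -1.6 kcal/mol for four in five; the step told here stands inside that range. With the class known, take 2.1 kcal/mol off a further step's electronic reaction energy to get the one with zero-point energy, with a margin of 0.5 kcal/mol, as far as that range reaches from the median; both margins are on the correction between the two kinds of energy, neither on the level's own error. Worked on this step, the rule by the count of molecules gives -51.3 kcal/mol; computed: -49.3 kcal/mol; 2.0 kcal/mol apart, outside the count's margin of 1.4 kcal/mol. Worked with the class's median, -47.5 kcal/mol less 2.1 kcal/mol comes to -49.6 kcal/mol, 0.3 kcal/mol from the computed -49.3 kcal/mol, inside the class's margin of 0.5 kcal/mol; the nearer estimate is the class's.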